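In `C[N:6]([C:4](c1cccc([N+](=O)[O-])c1)=[O:5])[SiH:9](C)C>>C/[N:6]=[C:4](\c1cccc([N+](=O)[O-])c1)[O:5][SiH:9](C)C`, one bond has to form, Si9-O5, and one has to break, Si9-N6. N6 and O5 are both attached to C4, so Si9 passes between two neighbours of the same carbon. N6-C4 rises to a double bond and C4-O5 drops to a single bond. On the reactant side, N6 carries a methyl group beside Si9 and C4, and Si9 carries two methyl groups and a hydrogen. The aromatic ring and its nitro group stand on C4, outside the drawn change. As drawn, from left to right, this step is a 1,3-shift of a silyl group from nitrogen to oxygen.

How high does the saddle point between these two structures lie? Does its height remain a single number when zero-point energy, enthalpy and free energy replace the bare electronic energy? And what becomes of it when the same geometries are taken to other levels of theory?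

What follows is electronic energy at ωB97M-V/def2-TZVP on geometries from B3LYP-D3(BJ)/def2-SVP in the gas phase wherever nothing else is named, with each barrier counted from the reactant at its lowest located minimum. For this saddle point the calculation finds a barrier in electronic energy above the reactant at its lowest located minimum at ωB97M-V/def2-TZVP//B3LYP-D3(BJ)/def2-SVP in the gas phase that comes to 13.4 kcal/mol.

The kinds of energy can now be taken in turn. Zero-point energy enters with a barrier in electronic energy with zero-point energy above the reactant at its lowest located minimum at ωB97M-V/def2-TZVP//B3LYP-D3(BJ)/def2-SVP in the gas phase that comes to 12.9 kcal/mol. Enthalpy is the next kind, with a barrier in enthalpy above the reactant at its lowest located minimum at ωB97M-V/def2-TZVP//B3LYP-D3(BJ)/def2-SVP in the gas phase that comes to 12.6 kcal/mol. The harmonic treatment of free energy yields a barrier in free energy (harmonic, 1 atm) above the reactant at its lowest located minimum at ωB97M-V/def2-TZVP//B3LYP-D3(BJ)/def2-SVP in the gas phase that comes to 13.2 kcal/mol. Treating the low modes after Grimme yields a barrier in free energy (low modes after Grimme, 1 atm) above the reactant at its lowest located minimum at ωB97M-V/def2-TZVP//B3LYP-D3(BJ)/def2-SVP in the gas phase that comes to 13.2 kcal/mol.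

The standard state of a free energy names the reference at which every species is taken: a pressure for a gas, a concentration for a dissolved species. The harmonic treatment on the concentration scale yields a barrier in free energy (harmonic, 1 M) above the reactant at its lowest located minimum at ωB97M-V/def2-TZVP//B3LYP-D3(BJ)/def2-SVP in the gas phase that comes to 13.2 kcal/mol. The low-mode treatment on that scale yields a barrier in free energy (low modes after Grimme, 1 M) above the reactant at its lowest located minimum at ωB97M-V/def2-TZVP//B3LYP-D3(BJ)/def2-SVP in the gas phase that comes to 13.2 kcal/mol.

The geometries now stay fixed while the electronic method is exchanged. With the saddle point and the minima on both sides kept as optimised at B3LYP-D3(BJ)/def2-SVP, the barrier in electronic energy above the reactant at its lowest located minimum in the gas phase comes to 14.9 kcal/mol at B3LYP-D3(BJ)/def2-SVP, 16.6 kcal/mol at ωB97X-D/6-311+G(d,p), 14.7 kcal/mol at ωB97X-D/def2-TZVP and 13.4 kcal/mol at ωB97M-V/def2-TZVP. Each of the two remaining methods can also be set beside the method that produced the geometries. Set against B3LYP-D3(BJ)/def2-SVP, ωB97X-D/6-311+G(d,p)//B3LYP-D3(BJ)/def2-SVP raises the barrier, counted from the reactant at its lowest located minimum, by 1.7 kcal/mol, both in electronic energy in the gas phase. For the second comparison, set against B3LYP-D3(BJ)/def2-SVP, ωB97X-D/def2-TZVP//B3LYP-D3(BJ)/def2-SVP moves the barrier, counted from the reactant at its lowest located minimum, by 0.2 kcal/mol, which counts as about the same, both in electronic energy in the gas phase.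

Where does the path end? The product `C/[N:6]=[C:4](/[O:5][SiH:9](C)C)c1cccc([N+](=O)[O-])c1` has Si9 on O5, with N6 and C4 doubly bonded. The step shows a reaction energy of 3.4 kcal/mol in electronic energy between the minima at the two ends of the path at B3LYP-D3(BJ)/def2-SVP in the gas phase. It also shows a reaction energy of 1.9 kcal/mol in electronic energy between the minima at the two ends of the path at ωB97M-V/def2-TZVP//B3LYP-D3(BJ)/def2-SVP in the gas phase.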